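`Fc1cccc(C[N+:4]([B-:7](F)(F)[CH2:9][CH:6]=[CH2:8])=[CH2:5])c1>>Fc1cccc(C[N:4]([B:7](F)F)[CH2:5][CH2:8][CH:6]=[CH2:9])c1`

`N#Cc1ccc(C[N+:4]([B-:7](F)(F)[CH2:9][CH:6]=[CH2:8])=[CH2:5])cc1>>N#Cc1ccc(C[N:4]([B:7](F)F)[CH2:5][CH2:8][CH:6]=[CH2:9])cc1`

Read from left to right, both reactions drawn here are of one class: each is a transfer of the allyl group from boron to the imine carbon within the adduct of an allylborane with an imine, over a ring of six, giving an aminoborane.

Single change between the two: the 3-fluorophenyl member has a fluorine on the aryl ring, meta to the benzylic methylene, and the 4-cyanophenyl member has a cyano group on that ring, para to the same methylene. Everything else is drawn alike, labels included, so the rest of these notes covers both. Each reactant is one neutral molecule with two formal charges: plus on N4, minus on B7, and those two atoms are bonded to each other. B7 carries two fluorines and the allyl chain, attached through C9, with C6 next along and C8 at the terminal end, double-bonded to C6. N4 carries the arylmethyl group and is double-bonded to C5, a bare methylene. Now the changes. C8-C5 forms, which puts the terminal carbon of the allyl chain on C5. C9-B7 breaks. C6-C9 rises to a double bond, while C8-C6 and N4-C5 each drop to a single bond. Location of the changed group: further off, on neither a reacting atom nor a neighbour of one. N4 bears the methylene, the methylene bears the aryl ring, and the group sits on that ring. In the products, N4 is neutral and bonded to B7, which keeps its two fluorines. The arylmethyl group stays on N4, and C5 links N4 to C8, with the chain running on through C6 to C9, a terminal alkene carbon.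

The kind of energy and the medium stay the same throughout: electronic energy, in the gas phase; the energies at both levels rest on the geometries optimised at B3LYP-D3(BJ)/def2-SVP; the zero of both barriers is the reactant at its lowest located minimum; a gap is called only where it is larger than 1.0 kcal/mol.

The 3-fluorophenyl member's barrier stands at 5.1 kcal/mol and the 4-cyanophenyl member's at 4.7 kcal/mol at B3LYP-D3(BJ)/def2-SVP; at 0.4 kcal/mol apart the two are too close to call.

The barriers at ωB97M-V/def2-TZVP are 9.2 kcal/mol for the 3-fluorophenyl member and 7.4 kcal/mol for the 4-cyanophenyl member: the two lie 1.8 kcal/mol apart, and the 4-cyanophenyl member has the lower barrier.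

The barriers move by +4.1 kcal/mol for the 3-fluorophenyl member and by +2.7 kcal/mol for the 4-cyanophenyl member between B3LYP-D3(BJ)/def2-SVP and ωB97M-V/def2-TZVP; the 4-cyanophenyl member's barrier less the 3-fluorophenyl member's makes a gap of -0.4 kcal/mol before the change and of -1.8 kcal/mol after, a move of 1.4 kcal/mol.

Over 182 counted pairs, made of 134 reactions of this class, a gap moves by 0.5 kcal/mol in the median where a barrier moves by 4.0 kcal/mol (sizes alone), and by 0.9 kcal/mol or less in eight pairs of ten; taken over the 117 pairs whose gap is called at B3LYP-D3(BJ)/def2-SVP: the same order at ωB97M-V/def2-TZVP in 112, the other order in none, too close to call in 5; this pair is one of those counted.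

Where a further pair of the class comes in, carry the gap over from B3LYP-D3(BJ)/def2-SVP to ωB97M-V/def2-TZVP unchanged and allow 0.9 kcal/mol, which covers eight cases of ten; a single barrier is another matter: its median move, 4.0 kcal/mol, is at least twice the gap's, 0.5 kcal/mol; these numbers are on the change of level alone, not on how true either level is.

The gap of this pair moves by 1.4 kcal/mol, which lies beyond the 0.9 kcal/mol that covers eight cases of ten; too close to call at B3LYP-D3(BJ)/def2-SVP, the pair's order is called at ωB97M-V/def2-TZVP: the 4-cyanophenyl member has the lower barrier.

How often such an estimate holds was counted on some computed cases of the class; for further cases it may hold less often.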